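State where the transition state of this step lies on its path and how high its barrier stands.

In the reactant `C[C@H:1]([CH2:9][CH:3]=[CH2:6])[C:7](Cl)=[CH2:2]`, C1 carries a methyl group and a hydrogen and is bonded to C9 and to C7. C7 carries the chlorine and stands in a double bond to the methylene end C2. C9 is a methylene group next to C3, and C3 stands in a double bond to the methylene end C6. In the product `C/[CH:1]=[C:7](\Cl)[CH2:2][CH2:6][CH:3]=[CH2:9]`, the methyl group sits on C1, which is double-bonded to C7; C7 keeps the chlorine and is bonded to C2, C2 to C6, C6 to C3, and C3 is double-bonded to the methylene end C9.

Read across the two structures, C6-C2 forms and C9-C1 breaks. C3-C9 rises to a double bond, and C1-C7 rises to a double bond. C6-C3 drops to a single bond, and C7-C2 drops to a single bond. The step drawn here, read from left to right, is a Cope rearrangement. The atoms C1, C7, C2, C6, C3 and C9 are the reacting atoms. At the transition state they form a ring of six atoms, and these lie roughly as in the chair form of cyclohexane, the shape called chair.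

For the energies, what follows is electronic energy at B3LYP-D3(BJ)/def2-SVP in the gas phase, with each barrier counted from the minimum at the reactant end of the path, wherever nothing else is named. For the bonds, bond orders are Wiberg bond orders in the IAO basis. The path runs in one stage.

Where on the path does the transition state lie? The transition state comes at 50% of the stretch of the path in which the bonds change. How far have the two forming and breaking bonds come there? Early or late is judged here by the bond orders: on average the two forming and breaking bonds have come 49% of their way at the transition state (early under 40%, late over 60%), which makes it central; the place on the way, in per cent of the stretch, is a second measure. The bonds to read at that point are C6-C2, the one that forms, and C9-C1, the one that breaks. Once 50% of the stretch of the path in which the bonds change lies behind, the electronic energy at B3LYP-D3(BJ)/def2-SVP in the gas phase has come to 30.3 kcal/mol above the minimum at the reactant end of the path; C6-C2 measures 2.06 Å (bond order 0.48), C9-C1 measures 2.03 Å (0.50).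

How high is the barrier of this step? The calculation gives a 30.3 kcal/mol barrier above the minimum at the reactant end of the path, in electronic energy at B3LYP-D3(BJ)/def2-SVP in the gas phase. Beside it stands a 35.8 kcal/mol barrier above the minimum at the reactant end of the path, in electronic energy at ωB97M-V/def2-TZVP//B3LYP-D3(BJ)/def2-SVP in the gas phase.

Then C6-C2 and C9-C1 are read once more. Once 100% of the stretch of the path in which the bonds change lies behind, the electronic energy at B3LYP-D3(BJ)/def2-SVP in the gas phase has come to 8.3 kcal/mol above the minimum at the reactant end of the path; C6-C2 measures 1.58 Å (bond order 0.94), C9-C1 measures 2.56 Å (0.06). The point at 100% of that stretch is not the path's end: its energy stands 10.7 kcal/mol above the minimum at the product end of the path. The step as drawn has a reaction energy of -2.4 kcal/mol between the minima at the two ends of the path, in electronic energy at B3LYP-D3(BJ)/def2-SVP in the gas phase.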